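Read from the drawing `CC(=O)O[C:8](=[CH2:3])[CH-:7][N+:2]#[C:6]C>>CC(=O)O[C:8]1=[CH:7][N:2]=[C:6](C)[CH2:3]1`, the one bond to be made is C6-C3, and no bond has to be broken. The step drawn here, read from left to right, is a 1,5-electrocyclisation of a C-vinyl nitrile ylide. The reactant is an open chain of five atoms in the order C3, C8, C7, N2, C6, with a methyl group on C6 and an acetoxy group on C8, bonded there through its ester oxygen. C3 is a methylene end with two hydrogens, joined to C8 by a double bond. C7 carries one hydrogen and a formal negative charge. N2 carries a formal positive charge and is joined to C6 by a triple bond. The new bond links the two ends of that chain, C3 and C6. The product carries no formal charge on any atom and contains a five-membered ring of four carbons and one nitrogen. C8-C3 drops to a single bond. C7-C8 rises to a double bond. C6-N2 drops to a double bond. C6, with its methyl group, is then bonded to N2 and C3. The acetoxy group stands on C8, the ring carbon bonded to C7 and C3. Each reaction energy is taken between the reactant and the product, each at its lowest located minimum; electronic energies in the gas phase are used throughout; both levels are run on one set of geometries, from B3LYP-D3(BJ)/def2-SVP. This step's reaction energy reads -44.9 kcal/mol at M06-2X/def2-TZVP and -48.1 kcal/mol at ωB97M-V/def2-TZVP: the reaction energy shifts by -3.2 kcal/mol. Over 99 counted steps of this class, shifts run from -4.2 kcal/mol to -3.2 kcal/mol in eight cases of ten, with a median of -3.9 kcal/mol; this step, one of those counted, lies at the upper end of that span. As to a further step of the class, the reaction energy at ωB97M-V/def2-TZVP is estimated as the one at M06-2X/def2-TZVP less 3.9 kcal/mol, allowing 0.7 kcal/mol (how far that span reaches from its median); the margin is on the shift between the two levels alone, not on how accurate either level is. Applied to this step, the rule turns -44.9 kcal/mol into -48.8 kcal/mol (less 3.9 kcal/mol); the value computed at ωB97M-V/def2-TZVP is -48.1 kcal/mol, 0.7 kcal/mol away, inside the margin.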